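Which bonds have to be made and broken? In `N#C[S@:5]([S:8][CH3:4])=[O:7]>>[CH2:4]=[S:8].N#C[S:5][OH:7]`, H4-O7 forms, while H4-C4 and S8-S5 break.

The step drawn here, read from left to right, is a syn elimination of a thiosulfinate over five centres, giving a thiocarbonyl compound and a sulfenic acid.

What sits at the reacting atoms? The reactant is a thiosulfinate with a stereocentre at S5. That sulfur carries the cyano group, a double bond to O7, and S8. S8 in turn carries a methyl group, whose carbon is C4 and one of whose hydrogens is H4.

What ring do the reacting atoms form? At the saddle point, H4, C4, S8, S5 and O7 form a ring of five atoms.

What is new in the products? C4-S8 rises to a double bond, and C4 is now a methylene end. S5-O7 drops to a single bond. O7 now bears the former H4, and S5 bears only the cyano group and O7.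

Counted from the reactant at its lowest located minimum: electronic energies, gas phase, geometries from B3LYP-D3(BJ)/def2-SVP throughout. 26.7 kcal/mol at M06-2X/def2-TZVP, 28.7 kcal/mol at ωB97M-V/def2-TZVP: this step's barrier moves by +2.0 kcal/mol between the two. The median move among 96 steps of its class computed alike is +2.1 kcal/mol; between +1.8 kcal/mol and +2.2 kcal/mol fall eight of ten moves: this step lies inside that span. For a next step computed alike, put the ωB97M-V/def2-TZVP barrier at the M06-2X/def2-TZVP barrier plus the class's median, allowance 0.3 kcal/mol: eight of ten or more of the counted steps lay inside. Left as it stands, this step's 26.7 kcal/mol at M06-2X/def2-TZVP lies 2.0 kcal/mol from its barrier at ωB97M-V/def2-TZVP; after the median is added the sum, 28.8 kcal/mol, stands 0.1 kcal/mol away, within the allowance. This step belongs to the 96 steps counted.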